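`CC(=O)N[C@H:7]1[CH:6]=[CH:2][CH:9]=[CH:4]1`

Two bonds to hydrogen define this step: H7-C7 breaks and H7-C4 forms. In the reactant `CC(=O)N[C@H:7]1[CH:6]=[CH:2][CH:9]=[CH:4]1`, C7 is the one saturated carbon of a five-membered carbocycle; it carries H7 and the nitrogen of the acetamide group. C4 is its direct neighbour in the ring and stands at one end of the diene unit that runs over C6, C2, C9 and C4. The hydrogen therefore passes from one ring carbon to the adjacent one. In the product `CC(=O)N[C:7]1=[CH:6][CH:2]=[CH:9][CH2:4]1`, C4 has become the saturated position, and C7, still bearing the amide nitrogen, is now part of the diene.

The double bonds are redrawn in the same step. C7-C6 rises to a double bond and C6-C2 drops to a single bond; C2-C9 rises to a double bond and C9-C4 drops to a single bond. The acetamide group itself is drawn the same on both sides of the arrow.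

The structures tell which bonds change, and they leave the energetic questions open. How high is the barrier to this hydrogen shift? How far does the number depend on the level at which it is evaluated? For what follows, energies are given in electronic energy at B3LYP-D3(BJ)/def2-SVP in the gas phase, unless something else is named, and a barrier is counted from the minimum at the reactant end of the path. The saddle point and the minima on either side of it were optimised at B3LYP-D3(BJ)/def2-SVP, and every other level enters as a single point on those geometries.

The shifts come before the absolute values, beginning with the basis set and then turning to the second functional. For this saddle point, set against B3LYP-D3(BJ)/def2-SVP, B3LYP-D3(BJ)/def2-TZVP//B3LYP-D3(BJ)/def2-SVP raises the barrier, counted from the minimum at the reactant end of the path, by 1.6 kcal/mol, both in electronic energy in the gas phase. For the remaining level, set against B3LYP-D3(BJ)/def2-SVP, ωB97X-D/def2-TZVP//B3LYP-D3(BJ)/def2-SVP moves the barrier, counted from the minimum at the reactant end of the path, by 0.9 kcal/mol, which counts as about the same, both in electronic energy in the gas phase.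

With the shifts stated, the barriers themselves can be set side by side in the same order of levels. According to the calculations, the barrier in electronic energy above the minimum at the reactant end of the path in the gas phase, always with the saddle point and the minima on both sides as optimised at B3LYP-D3(BJ)/def2-SVP, comes to 24.4 kcal/mol at B3LYP-D3(BJ)/def2-SVP, 26.0 kcal/mol at B3LYP-D3(BJ)/def2-TZVP and 25.3 kcal/mol at ωB97X-D/def2-TZVP.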